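Start with what stands on the reacting atoms in the reaction as drawn: `CC(C)(c1ccc(Br)cc1)[C:1]#[CH:9].C[S:8][OH:5]>>CC(C)(c1ccc(Br)cc1)[C:1](=[CH2:9])[S@:8](C)=[O:5]`. The step drawn here, read from left to right, is a syn addition of a sulfenic acid to an alkyne over five centres, giving the vinyl sulfoxide. What does the alkyne carry? At one end, C9 bears a single hydrogen beside its triple bond to C1. At the other end, C1 is joined to a carbon that holds two methyl groups and a phenyl ring with bromine at its para position, and that carbon bears no hydrogen. And the partner? The sulfenic acid is a short chain: a methyl group on S8, O5 on S8, and H5 on O5, the one hydrogen on oxygen. Which atoms make up the five centres? They are C1 and C9 of the alkyne, with S8, O5 and H5 of the acid. Which bonds change between them? O5-H5 breaks. C9-H5 forms at the alkyne end that bears a hydrogen, and C1-S8 forms at the end that bears the substituted carbon. C9-C1 is a triple bond in the alkyne and a double bond in the product. What is new in the product? C9 is now a methylene end with two hydrogens, C1 bears sulfur, and S8 bears its methyl group, C1 and a doubly bonded O5, with a defined configuration at sulfur as drawn. The two barriers are taken from the separated molecules; one level serves throughout, B3LYP-D3(BJ)/def2-SVP in the gas phase, for geometries and harmonic frequencies too; in this class two molecules meet at the saddle point. A barrier with zero-point energy is the electronic barrier plus the change in the energy that vibrations retain at absolute zero. A correction of -1.1 kcal/mol leads from this step's barrier of 3.8 kcal/mol in electronic energy to 2.7 kcal/mol with zero-point energy. 338 steps counted for the class: a median correction of -1.3 kcal/mol, four in five between -1.6 kcal/mol and -0.7 kcal/mol; this step's correction lies inside that range. Taking 1.3 kcal/mol off the electronic barrier of each of these steps gave the one with zero-point energy to within 0.6 kcal/mol in at least four cases in five: the margin to keep. Tried on this step: 3.8 kcal/mol with 1.3 kcal/mol taken off comes to 2.5 kcal/mol; the calculation gives 2.7 kcal/mol: 0.2 kcal/mol off, inside the margin.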